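`CO/[CH:3]=[CH:5]/[CH:6]=[CH:1]/COC/[CH:7]=[CH:9]/OC`

I need two new bonds: C3-C9 and C1-C7. I write the reaction down at once: `CO/[CH:3]=[CH:5]/[CH:6]=[CH:1]/COC/[CH:7]=[CH:9]/OC>>CO[C@@H:3]1[CH:5]=[CH:6][C@@H:1]2COC[C@H:7]2[C@@H:9]1OC`. As drawn, from left to right, this step is an intramolecular Diels-Alder reaction.

Now I read the chain, atom by atom. C3 carries a methoxy group and is double-bonded to C5. C5 is joined by a single bond to C6, and C6 is double-bonded to C1. C1 carries a methylene, then comes the ether oxygen, then a second methylene, and that one sits on C7. C7 is double-bonded to C9, and C9 carries the second methoxy group. So all four ends of the new bonds lie in one molecule.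

I pair them up. C3 and C9 each bear a methoxy group, so the new bond C3-C9 joins those two carbons. C1 and C7 each bear a methylene of the tether, so the new bond C1-C7 closes the ring that holds the oxygen.

Next, the bonds that change order. C3-C5 drops to a single bond. C6-C1 drops to a single bond. C9-C7 drops to a single bond. C5-C6 rises to a double bond.

I count the rings. The product as drawn has a six-membered carbocycle carrying both methoxy groups, fused to a five-membered ring that holds the oxygen.

That is the drawing settled. Now I walk the path from the reactant end. For the numbers, energies are given in electronic energy at B3LYP-D3(BJ)/def2-SVP in the gas phase, unless something else is named, and a barrier is counted from the minimum at the reactant end of the path. For the bonds, bond orders are Wiberg bond orders in the IAO basis.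

I look at C3 and C9, then at C1 and C7. 3% into the stretch of the path in which the bonds change, the electronic energy at B3LYP-D3(BJ)/def2-SVP in the gas phase stands at 14.6 kcal/mol above the minimum at the reactant end of the path; C3-C9 is 2.71 Å long (bond order 0.05), C1-C7 is 2.53 Å long (0.07).

Where does the transition state lie? The transition state comes at 47% of the stretch of the path in which the bonds change, and judged by how far the bond changes have come, the transition state is central.

Now its height. The climb comes out as a barrier of 27.1 kcal/mol in electronic energy above the minimum at the reactant end of the path at B3LYP-D3(BJ)/def2-SVP in the gas phase. Beside it stands a barrier of 31.1 kcal/mol in electronic energy above the minimum at the reactant end of the path at ωB97M-V/def2-TZVP//B3LYP-D3(BJ)/def2-SVP in the gas phase.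

How many stages does the path have? The path runs in one stage.

Do C3-C9 and C1-C7 change together or one after the other? C3-C9 reaches half of its change at 58% of the stretch of the path in which the bonds change, and C1-C7 reaches half of its change at 50% of that stretch.

I check C3-C9 and C1-C7 once more. 77% into the stretch of the path in which the bonds change, the electronic energy at B3LYP-D3(BJ)/def2-SVP in the gas phase stands at 10.9 kcal/mol above the minimum at the reactant end of the path; C3-C9 is 2.01 Å long (bond order 0.69), C1-C7 is 1.73 Å long (0.84).

The point at 77% of that stretch is not the path's end: its energy stands 25.3 kcal/mol above the minimum at the product end of the path. The step has a -14.4 kcal/mol reaction energy in electronic energy between the minima at the two ends of the path at B3LYP-D3(BJ)/def2-SVP in the gas phase.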